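`Clc1cccc(S[C:7]([O:2][CH2:6][CH:8]=[CH2:3])=[S:5])c1`

The ring of reacting atoms at the saddle point is a boat of six atoms, S5, C7, O2, C6, C8 and C3, in the reaction `Clc1cccc(S[C:7]([O:2][CH2:6][CH:8]=[CH2:3])=[S:5])c1>>Clc1cccc(S[C:7](=[O:2])[S:5][CH2:3][CH:8]=[CH2:6])c1`. As drawn, from left to right, this step is a concerted [3,3] rearrangement of an O-allylic thiono compound to the S-allylic thiolo compound. The reactant is a dithiocarbonate built on the carbon C7. This carbon carries three atoms: S5, the thiocarbonyl sulfur, by a double bond; O2, by a single bond; and an unlabelled sulfur that links it to a phenyl ring with a chlorine meta to that sulfur. O2 bears an allyl group, attached through its methylene carbon C6. C6 is bonded to the methine carbon C8, and C8 is joined by a double bond to the terminal methylene carbon C3. S5 and C3 share no bond in the reactant. In the step, the new bond S5-C3 forms and O2-C6 breaks. C7-O2 rises to a double bond, and S5-C7 drops to a single bond. C6-C8 rises to a double bond, and C8-C3 drops to a single bond. The product is a dithiocarbonate in which C7 is a carbonyl carbon bearing O2, and S5 now carries the allyl group through C3, with C6 as the new terminal methylene carbon. The two barriers told here count from the reactant at its lowest located minimum; in this class one molecule passes through the saddle point; all at B3LYP-D3(BJ)/def2-SVP, geometries and harmonic frequencies too, as an ideal gas at 298.15 K and 1 atm. To the electronic barrier are added the changes in zero-point energy and thermal enthalpy and the entropy term, which is minus the temperature times the change in entropy. In free energy the barrier of this step reads 24.5 kcal/mol, in electronic energy 25.3 kcal/mol: they differ by the correction, -0.8 kcal/mol. 236 steps counted for the class: a median correction of -0.9 kcal/mol, four in five between -1.6 kcal/mol and -0.1 kcal/mol; this step's correction lies inside that range. A margin of 0.8 kcal/mol around the electronic barrier less 0.9 kcal/mol took in at least four in five of these steps: keep it for a further step. Here: 24.4 kcal/mol with the median correction, 24.5 kcal/mol by the calculation: 0.1 kcal/mol apart, inside the margin.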